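How high is the barrier of this step at palladium? The answer starts from the drawing.

`[Pd:6]([C@H:1]([CH2:4]c1ccc2n(c1)c(c(n2)-c1cc(ccc1)OC)NC1CCCC1)C(OC)=O)(<-[C:3]1N(C=CN1c1c(cccc1C)C)c1c(cccc1C)C)[Cl:2]>>[PdH:6]<-1(<-[C:3]2N(c3c(cccc3C)C)C=CN2c2c(cccc2C)C)(<-[CH:1](=[CH:4]1c1cn2c(c(-c3cc(OC)ccc3)nc2cc1)NC1CCCC1)C(=O)OC)[Cl:2]`

The step is a beta-hydride elimination at palladium. An arrow shows a ligand atom that lends electrons to the metal, and neighbouring carbons with arrows are held side-on as one unit. The neural network potential OrbMol v2 produced both energies and geometries. In the starting complex Pd6 holds a dixylyl imidazolylidene carbene and chloride. The third group on Pd6 is an alkyl arm attached through C1, which carries a methyl ester, while its neighbour C4 carries a fused imidazopyridine bearing a methoxyphenyl group and a cyclopentylamino group. Though it is not drawn, at the start H4 and C4 are already held by Pd6, an agostic contact. By the drawing, Pd6-H4 forms, and C4-H4 breaks; C4 joins Pd6 as part of the bound alkene. At the start C1 stands across Pd6 from C3, at the end the former H4 from Cl2; forms with the ligands rearranged were not computed. The bound alkene ends with its two groups on one side of the double bond.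

A forecaster, given a note on the starting form, the drawing and the kind of step but no number, reasoned that the agostic contact already filled the vacant site and had stretched C4-H4, leaving only a slide of H4 onto the metal while C1 and C4 became a side-on double bond, and it looked for a low barrier. It held that C1, opposite the strongly donating carbene, had a weakened bond to the metal, and that H4, arriving opposite the weakly donating chloride, would be held well. Against this it set the ester on C1, which it thought strengthened the bond from metal to alkyl, and the heteroaryl on C4, which it mistook for electron-poor (this amino-substituted ring system is electron-rich) and so thought made the hydrogen less hydridic even as it promised to stabilise the alkene through conjugation. It judged that the xylyl rings of the carbene lay roughly perpendicular to the coordination plane and would hardly disturb the reacting atoms. With chloride tempering the electrophilic character of the metal, it placed the product near the start in energy or slightly above it, and the saddle central to late. That picture gave a bond from metal to H4 almost finished at the saddle and a bond from C4 to H4 largely broken.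

The calculation can now be read along the path, beginning with the moving hydrogen. At the outset C4-H4 is 1.22 Å, at the top 1.67 Å. For C4-H4 in the transition structure the forecast stood at 1.50 Å, 0.17 Å too short. At the top Pd6-H4 is 1.56 Å, at the finish 1.53 Å. The guess for Pd6-H4 at the saddle point, 1.60 Å, came out 0.04 Å too long. The atoms around the moving hydrogen follow. At the outset Pd6-C4 is 2.28 Å, at the top 2.24 Å. At the outset Pd6-C1 is 2.05 Å, at the top 2.14 Å, at the finish 2.23 Å. C1-C4 passes from 1.48 Å at the outset to 1.41 Å at the top and to 1.37 Å at the finish. Pd6-Cl2 passes from 2.32 Å at the outset to 2.37 Å at the top and to 2.41 Å at the finish. OrbMol v2 imitates ωB97M-V/def2-TZVPD, and a small network trained at that level on like steps corrected the electronic energies. Pd6-C3 is 2.06 Å at the outset, 2.03 Å at the top and 1.99 Å at the finish. The zero is the first minimum, in gas-phase electronic energy, if nothing else is said. The calculation shows a barrier that comes to 3.0 kcal/mol in electronic energy. The path began from one initial conformer. The guess of 6.0 kcal/mol for the barrier in electronic energy came out 3.0 kcal/mol too high. The same path carries a free energy barrier of 2.1 kcal/mol at 298 K and one atmosphere (low modes treated after Grimme). The correction enters the electronic energy only, and the thermal terms are the potential's own. The end lies at 0.0 kcal/mol in electronic energy against the start, which counts as level. In free energy at 298 K, end minus start is 0.1 kcal/mol. Electronic energies contain no zero-point energy, while a hydrogen moves in this step. In one direction, forward or back, the barrier lies near the method's error. The earlier and later steps of the cycle were not calculated.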